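The forecaster thought of an attack inside one molecule as soon as it saw the structures. I start from the same drawing, `CC=[C:6]=[N:4]/[N:1]=C(/C)O`, and go through it atom by atom. N1 is bonded to N4. N4 is double-bonded to C6. C6 carries a second double bond to a carbon that bears a methyl group. On the other side, N1 is double-bonded to a carbon with a methyl group and a hydroxyl group. The product is `[H]/[O+]=C(/C)[N:1]1[C:6]([CH-]C)=[N:4]1`. One new bond appears there: N1-C6 forms. N1, N4 and C6 are then joined all round, so a ring of three atoms closes. The drawn product has a formal negative charge on the carbon next to C6 and a formal positive charge on the oxygen.

Now the forecaster's chain of thought. The forecaster reasoned that N1 would push its electrons onto C6, the central carbon of the cumulated unit. It reasoned that the pair between C6 and the outer carbon would be driven onto that outer carbon. The forecaster pictured the oxygen lone pair making up for the double bond given up at N1. The forecaster judged the small ring and the separated charges to be costly in a medium that should give separated charges no help. The forecaster concluded that the product would lie high above the reactant. The forecaster inferred that the transition state should look like the product. The forecaster argued that the two atoms would have to come a long way toward each other, and it reasoned that the new bond should still be stretched beyond its ring value at the saddle point. The forecaster thought the methyl groups and the hydroxyl oxygen would ease the charges only in part. The barrier it expected was built from these costs.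

I commit to geometry before energy. What does the saddle point look like? The calculation gives an N1-C6 distance of 1.65 Å at the transition state, and the reacting atoms form the ring of three atoms there. At the end of the path the calculation gives an N1-C6 distance of 1.40 Å at the product end of the path. The mode that crosses the saddle has a single imaginary frequency of 403i cm-1.

Next question: how far along is the bonding? A convention is needed: by bond order is meant the Wiberg bond order in the IAO basis, by charge the IAO charge, at B3LYP-D3(BJ)/def2-SVP. The calculation gives N1-C6 with a bond order of 0.56 at the transition state and N4-C6 with a bond order of 1.49. In terms of the path, N1-C6 has covered 59% of the way to its product bond order. I check the charges on the two atoms that meet. The calculation starts with N1 with a charge of -0.30 e at the reactant end of the path and C6 with a charge of 0.19 e. At the saddle it gives N1 with a charge of -0.20 e at the transition state and C6 with a charge of 0.28 e.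

Now the energies. Here the level is ωB97M-V/def2-TZVP//B3LYP-D3(BJ)/def2-SVP in the gas phase and the energies are given in electronic energy, unless something else is named; a barrier is counted from the minimum at the reactant end of the path. The climb comes out of the calculation as a barrier of 46.0 kcal/mol in electronic energy above the minimum at the reactant end of the path at ωB97M-V/def2-TZVP//B3LYP-D3(BJ)/def2-SVP in the gas phase. How high does the product sit? The calculation gives a reaction energy of 42.0 kcal/mol in electronic energy between the minima at the two ends of the path at ωB97M-V/def2-TZVP//B3LYP-D3(BJ)/def2-SVP in the gas phase. I also look at the other functionals: the same saddle point gives a barrier in electronic energy above the minimum at the reactant end of the path in the gas phase of 47.4 kcal/mol at B3LYP-D3(BJ)/def2-SVP, 46.6 kcal/mol at M06-2X/def2-TZVP and 46.0 kcal/mol at ωB97M-V/def2-TZVP.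

I close item by item. On the new bond: the blind forecast of 1.80 Å for N1-C6 at the transition state came out 0.15 Å too long, which counts as a hit. On the place of the saddle point along the path: the blind forecast that the transition state would be late does not hold: the saddle point is central. On the barrier: the blind forecast of 32.0 kcal/mol for the barrier in electronic energy above the minimum at the reactant end of the path at ωB97M-V/def2-TZVP//B3LYP-D3(BJ)/def2-SVP in the gas phase came out 14.0 kcal/mol too low.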